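`CC(=O)[N-:5]/[N+:1](C)=[N:2]/C.CO[C:6](C)=[CH2:4]>>CO[C@@:6]1(C)[N:2](C)[N:1](C)[N:5](C(C)=O)[CH2:4]1`

`C/[N:2]=[N+:1](\C)[N-:5]C(=O)C(F)(F)F.CO[C:6](C)=[CH2:4]>>CO[C@@:6]1(C)[N:2](C)[N:1](C)[N:5](C(=O)C(F)(F)F)[CH2:4]1`

The two reactions shown share their class: either one, taken from left to right as drawn, is a 1,3-dipolar cycloaddition of an azimine to an alkene.

The acetyl member and the trifluoroacetyl member share the same alkene on the left-hand side, and each joins it to an azimine with the same chain of three nitrogen atoms. In the alkene, C6 carries a methoxy group and a methyl group, and C4 is a methylene end. In the azimine, N5 has a formal negative charge, N1 has a formal positive charge and a methyl group, and N2 has a methyl group and a double bond to N1. The right-hand side of each reaction is one molecule, with a saturated ring of five atoms: N2, N1, N5, C4 and C6. It has two bonds that the left-hand side lacks: N2-C6 forms and N5-C4 forms. N2-N1 drops to a single bond and C6-C4 drops to a single bond. The formal charges on N5 and N1 are gone.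

The one changed group is the acyl group on N5: acetyl in the acetyl member, trifluoroacetyl in the trifluoroacetyl member. The trifluoroacetyl group has three fluorine atoms where the acetyl group has three hydrogen atoms. On the left-hand side this group stands on N5, the atom with the negative charge; on the right-hand side it stands on N5 as a ring atom. N5 is thus an atom whose bonds change on both counts of the drawing, and the carbonyl carbon of the group is bonded directly to it. The atoms that differ stand on the neighbouring carbon.

One definition serves both members: right-hand side less left-hand side, taken between the separate, relaxed molecules of the two sides; lower means further towards the negative; at 1.0 kcal/mol or less apart, two reaction energies are too close to call; neither kind of energy has structures of its own: structures and harmonic frequencies are those of B3LYP-D3(BJ)/def2-SVP; the level B3LYP-D3(BJ)/def2-SVP and the gas phase are common to the four reaction energies; in the free energies the temperature is 298.15 K and each molecule is an ideal gas at 1 atm; both reactions join two molecules into one; the entropy lost with the free motion of two molecules enters only the free energy, with a plus sign.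

The acetyl member's reaction energy in electronic energy amounts to -42.2 kcal/mol, the trifluoroacetyl member's to -43.3 kcal/mol; the difference comes to 1.1 kcal/mol, and the lower value belongs to the trifluoroacetyl member.

Taken in free energy, the reaction energy is -23.2 kcal/mol in the acetyl member's case and -23.8 kcal/mol in the trifluoroacetyl member's; the two differ by 0.6 kcal/mol: too close to call.

Subtracting the acetyl member's reaction energy from the trifluoroacetyl member's gives the energy of a formal exchange: the trifluoroacetyl member's reaction forwards, the acetyl member's backwards.

As the kind of energy changes, the acetyl member's reaction energy shifts by +19.0 kcal/mol, the trifluoroacetyl member's by +19.5 kcal/mol; with its sign, the difference is -1.1 kcal/mol before and -0.6 kcal/mol after the change, 0.5 kcal/mol apart.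

Within the class (289 counted pairs from 214 reactions), a reaction energy shifts by 19.2 kcal/mol in the median, a difference by 0.6 kcal/mol (sizes only); eight in ten differences change by 1.0 kcal/mol at most; 224 pairs can be ranked in electronic energy, and in free energy the ranking is unchanged in 208, reversed in none and lost, as too close, in 16; this pair is part of that count.

For one more pair from the class, the difference in free energy can be put equal to the one in electronic energy, a rule that is off by 1.0 kcal/mol or less eight times out of ten; the lower member stays the lower in 208 of 224 pairs that can be ranked; single reaction energies are shifted at least twice as much, 19.2 kcal/mol against 0.6 kcal/mol in the median; the accuracy of the harmonic treatment is not what these counts test.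

For this pair the rule is off by 0.5 kcal/mol, a miss within the 1.0 kcal/mol that covers eight pairs in ten; in electronic energy the lower reaction energy belongs to the trifluoroacetyl member; in free energy the call is too close.

How often such an estimate holds was counted on some computed cases of the class; for further cases it may hold less often.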